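What does it take to turn the open chain on the left of `CO[C:4](=[O:3])[CH-:5][N+:6]#[C:2]CC(C)C>>CO[c:4]1[o:3][c:2](CC(C)C)[n:6][cH:5]1` into the ring on its right?

As drawn, from left to right, this step is a ring closure of a C-acyl nitrile ylide to an oxazole.

Which bonds have to change? The drawing marks one new bond: C2-O3 forms, and it ties the carbonyl oxygen O3 to C2, the carbon triply bonded to N6. No bond is drawn as breaking. The atoms O3, C4, C5, N6 and C2 stay linked in the same sequence, and the new bond joins the two ends of that chain. The product holds a five-membered ring. Drawn with localised bonds, the ring has C4-O3 as a single bond, with C5-C4 and C2-N6 as double bonds. The reactant has C4-O3 double, C5-C4 single and C2-N6 triple.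

Which groups sit on or next to the reacting atoms? C2 carries the isobutyl group, C4 the methoxy group and C5 one hydrogen. On the left, C5 bears the formal negative charge and N6 the formal positive one. The ring as drawn bears neither formal charge.

What happens to the charge on the two atoms that meet? Charges are IAO charges and bond orders are Wiberg bond orders in the IAO basis, at B3LYP-D3(BJ)/def2-SVP. The optimised structures have C2 with a charge of 0.06 e at the reactant end of the path and C2 with a charge of 0.18 e at the transition state. Beside these stand O3 with a charge of -0.50 e at the reactant end of the path and O3 with a charge of -0.50 e at the transition state.

How long is the new bond at the transition state, and how does that compare with the finished ring? The calculation has C2-O3 at 2.19 Å, against C2-O3 at 1.38 Å at the product end of the path.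

How far has the new bond come in terms of bond order? C2-O3 stands at 21% of its change in bond order at the transition state, with a C2-O3 bond order of 0.26. And the bonds that the drawing rewrites around it? The saddle point carries a C5-C4 bond order of 1.21, a C2-N6 bond order of 2.08 and a C4-O3 bond order of 1.52.

Where does this point lie between the two ends? The transition state is early, and along the path the bonds change in one stage.

How high is the climb to it? Here the level is ωB97X-D/def2-TZVP//B3LYP-D3(BJ)/def2-SVP in the gas phase, energies are told in electronic energy and a barrier is measured from the minimum at the reactant end of the path, save where something else is named. The calculation gives a barrier that comes to 8.2 kcal/mol in electronic energy above the minimum at the reactant end of the path at ωB97X-D/def2-TZVP//B3LYP-D3(BJ)/def2-SVP in the gas phase.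

Where does the step end? Next comes a reaction energy that comes to -24.3 kcal/mol in electronic energy between the minima at the two ends of the path at ωB97X-D/def2-TZVP//B3LYP-D3(BJ)/def2-SVP in the gas phase.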